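Which bonds change in the step `COC(=O)[N-:9]/[N+:1](C)=[N:3]/C.N#CC[CH:4]=[CH2:2]>>COC(=O)[N:9]1[N:1](C)[N:3](C)[C@@H:4](CC#N)[CH2:2]1`, and what barrier does it carry?

N3-C4 and N9-C2 have to be made. What gives way are two double bonds: N3-N1 drops to a single bond, and C4-C2 drops to a single bond. The step drawn here, read from left to right, is a 1,3-dipolar cycloaddition of an azimine to an alkene.

The azimine is an open chain of three nitrogens, N9, N1 and N3. N9, at one end, carries a formal negative charge and a methoxycarbonyl group. N1, in the middle, carries a formal positive charge and a methyl group; it is singly bonded to N9 and doubly bonded to N3. N3, at the other end, carries a second methyl group. The alkene is allyl cyanide, a neutral molecule with a terminal double bond. C2 is its methylene end, with two hydrogens. C4 carries one hydrogen and the cyanomethyl group, in which a methylene carbon stands between C4 and the cyano group. The pairing is as drawn: N3, with its methyl group, bonds to C4, which holds the cyanomethyl group, and N9, with its methoxycarbonyl group, bonds to C2. The transition state has the endo shape.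

The product is a neutral, saturated five-membered ring of three nitrogens and two carbons. Each nitrogen keeps its substituent, and C4, which now bears N3, C2, hydrogen and the cyanomethyl group, is a stereocentre.

On geometries from B3LYP-D3(BJ)/def2-SVP throughout: electronic energies in the gas phase, with barriers from the separated molecules. At B3LYP-D3(BJ)/def2-SVP this step's barrier is 3.9 kcal/mol, at B3LYP-D3(BJ)/def2-TZVP 10.5 kcal/mol: a move by +6.6 kcal/mol. Eight of ten of the 154 steps of its class computed alike show a move between +4.5 kcal/mol and +7.8 kcal/mol, with a median of +6.4 kcal/mol: this step lies inside that span. In eight of ten or more of these steps the class's median, added to the barrier at B3LYP-D3(BJ)/def2-SVP, gave the barrier at B3LYP-D3(BJ)/def2-TZVP to within 1.9 kcal/mol: on a next step of the class computed alike allow for that much. Held against this step: the sum, 10.3 kcal/mol, lies 0.2 kcal/mol from the barrier at B3LYP-D3(BJ)/def2-TZVP, 10.5 kcal/mol: inside the allowance.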